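`C=C[C:4]#[N+:9][O-:7].COC[C:1](C(F)F)=[O:8]`

Two bonds have to be made, C4-O8 and O7-C1, in the reaction `C=C[C:4]#[N+:9][O-:7].COC[C:1](C(F)F)=[O:8]>>C=C[C:4]1=[N:9][O:7][C@@:1](COC)(C(F)F)[O:8]1`. The step drawn here, read from left to right, is a 1,3-dipolar cycloaddition of a nitrile oxide to a carbonyl group. The drawn structures show no bond lost altogether. C4-N9 drops from a triple to a double bond, and O8-C1 drops to a single bond. The nitrile oxide is a chain of three atoms, C4, N9 and O7, with C4 triply bonded to N9 and N9 singly bonded to O7. N9 carries a formal positive charge and O7 a formal negative charge. C4 bears one substituent, a vinyl group, and the carbon-carbon double bond of that group is drawn unchanged on both sides of the reaction. The other molecule is a ketone. Its carbonyl carbon C1 is doubly bonded to O8 and bears two different carbon groups, a methoxymethyl group and a difluoromethyl group. The ether oxygen of the methoxymethyl group and the two fluorine atoms stand outside the bonds that change. The new bonds join the two molecules end to end: C4, at one end of the nitrile oxide, takes the carbonyl oxygen O8, and O7, at the other end, takes the carbonyl carbon C1. In the product these links close a five-membered ring of C4, N9, O7, C1 and O8, and the formal charges are gone. C4 now bears the vinyl group, O8 and a double bond to N9. C1 bears O7, O8 and both carbon groups, four different substituents, and is drawn as a stereocentre with one configuration. Both barriers are electronic energies in the gas phase, counted from the separated molecules, on geometries from B3LYP-D3(BJ)/def2-SVP. This step's barrier reads 4.9 kcal/mol at B3LYP-D3(BJ)/def2-SVP and 8.9 kcal/mol at B3LYP-D3(BJ)/def2-TZVP, a move by +4.0 kcal/mol. Eight of ten of the 47 steps of its class computed alike show a move between +1.5 kcal/mol and +3.6 kcal/mol, with a median of +2.7 kcal/mol: this step lies over the upper end of that span. What to allow for on a next step of this class computed alike: 1.2 kcal/mol around the barrier at B3LYP-D3(BJ)/def2-SVP with the class's median added, as in eight of ten or more of these steps. For this step the sum did not come within the allowance: 7.6 kcal/mol, 1.3 kcal/mol from its barrier at B3LYP-D3(BJ)/def2-TZVP; without the median added the miss is 4.0 kcal/mol; this step is one of the 47 steps counted.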